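I start with the drawing. The reactant is `C=C/C=C\C=C\C1OCCO1`, with labels `C1COC(/[CH:8]=[CH:7]/[CH:4]=[CH:9]\[CH:3]=[CH2:2])O1`. I see a chain of six carbon atoms carrying three double bonds. At one end stands C2, a plain methylene end. At the other end stands C8, and C8 bears the dioxolane ring, a five-membered ring with two oxygen atoms. Between the ends lie C3, C9, C4 and C7, each with one hydrogen.

Now the product, `C1COC([C@H:8]2[CH2:2][CH:3]=[CH:9][CH:4]=[CH:7]2)O1`. C2 and C8 are joined there, so a six-membered carbon ring has closed. C2-C8 is the one new bond. The rest is reshuffling along the chain. C2-C3 drops to a single bond. C9-C4 drops to a single bond. C7-C8 drops to a single bond. C3-C9 rises to a double bond. C4-C7 rises to a double bond. Nothing breaks as drawn. The dioxolane ring stays untouched and simply rides along on C8, which ends up as a stereocentre.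

So I have one step, one new bond, five bonds changing their order. What I cannot read off the drawing is the height of the climb. How high is the barrier? And what does each level of theory make of it? I need a convention before any energy: the level is B3LYP-D3(BJ)/def2-SVP in the gas phase and the energies are given in electronic energy, unless something else is named; a barrier is counted from the reactant at its lowest located minimum.

The saddle point and the minima on both sides were optimised there, and every other level is a single point on those structures. For the ring closure I get a 27.5 kcal/mol barrier in electronic energy above the reactant at its lowest located minimum at B3LYP-D3(BJ)/def2-SVP in the gas phase.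

Next I keep this functional and change the basis set, which yields a 28.6 kcal/mol barrier in electronic energy above the reactant at its lowest located minimum at B3LYP-D3(BJ)/def2-TZVP//B3LYP-D3(BJ)/def2-SVP in the gas phase. I move on to the next name and find a 29.9 kcal/mol barrier in electronic energy above the reactant at its lowest located minimum at M06-2X/def2-TZVP//B3LYP-D3(BJ)/def2-SVP in the gas phase. Then comes a 29.6 kcal/mol barrier in electronic energy above the reactant at its lowest located minimum at ωB97M-V/def2-TZVP//B3LYP-D3(BJ)/def2-SVP in the gas phase. The remaining one puts the ring closure at a 30.0 kcal/mol barrier in electronic energy above the reactant at its lowest located minimum at ωB97X-D/def2-TZVP//B3LYP-D3(BJ)/def2-SVP in the gas phase.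

Now the shifts, same order of levels. To begin, set against B3LYP-D3(BJ)/def2-SVP, B3LYP-D3(BJ)/def2-TZVP//B3LYP-D3(BJ)/def2-SVP raises the barrier, counted from the reactant at its lowest located minimum, by 1.1 kcal/mol, both in electronic energy in the gas phase. Moving on, set against B3LYP-D3(BJ)/def2-SVP, M06-2X/def2-TZVP//B3LYP-D3(BJ)/def2-SVP raises the barrier, counted from the reactant at its lowest located minimum, by 2.4 kcal/mol, both in electronic energy in the gas phase. Then, set against B3LYP-D3(BJ)/def2-SVP, ωB97M-V/def2-TZVP//B3LYP-D3(BJ)/def2-SVP raises the barrier, counted from the reactant at its lowest located minimum, by 2.1 kcal/mol, both in electronic energy in the gas phase. To finish, set against B3LYP-D3(BJ)/def2-SVP, ωB97X-D/def2-TZVP//B3LYP-D3(BJ)/def2-SVP raises the barrier, counted from the reactant at its lowest located minimum, by 2.5 kcal/mol, both in electronic energy in the gas phase.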